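Two bonds have to be made in `CO[C:5]1=[CH:4][CH:2]=[CH:1]C1.N#C[C:3]#[CH:9]>>CO[C@@:5]12C[C@@H:1]([CH:2]=[CH:4]1)[CH:9]=[C:3]2C#N`: C5-C3 and C1-C9. The four other changes are changes of bond order. The step drawn here, read from left to right, is a Diels-Alder reaction with an alkyne as the dienophile.

What are the two molecules? The diene `CO[C:5]1=[CH:4][CH:2]=[CH:1]C1` is a five-membered ring. Its double bonds are C5-C4 and C2-C1, joined through the single bond C4-C2. An unlabelled methylene carbon closes the ring between C1 and C5. C5 carries a methoxy group, while C4, C2 and C1 each carry one hydrogen. The alkyne `[CH:9]#[C:3]C#N` has its triple bond between C3 and C9. C3 bears the cyano group and C9 bears one hydrogen.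

Which end joins which? C5, the diene end with the methoxy group, bonds to C3, the alkyne carbon with the cyano group. C1, the diene end with a hydrogen, bonds to C9. At the saddle point the reacting atoms C5, C4, C2, C1, C9 and C3 form a ring of six atoms.

What becomes of the multiple bonds? C5-C4 drops to a single bond, and C2-C1 drops to a single bond. C4-C2 rises to a double bond. C3-C9 drops to a double bond.

What is new in the product `CO[C@@:5]12[CH:4]=[CH:2][C@@H:1]([CH:9]=[C:3]1C#N)C2`? It has a bicyclic skeleton with C5 and C1 as bridgeheads, linked by the methylene carbon and by two unsaturated two-carbon bridges. C5 now bears the methoxy group and three ring carbons, C1 a hydrogen and three ring carbons, C3 the cyano group, and C9 its hydrogen.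

Electronic energies in the gas phase, barriers from the separated molecules; both levels on geometries from B3LYP-D3(BJ)/def2-SVP. This step's barrier is 5.5 kcal/mol at B3LYP-D3(BJ)/def2-SVP and 13.3 kcal/mol at ωB97M-V/def2-TZVP: it moves by +7.8 kcal/mol. Among the 78 steps of its class computed alike the median move is +5.5 kcal/mol; between +3.9 kcal/mol and +7.8 kcal/mol lie eight of ten: this step lies at the upper edge of that span. Add the class's median to a barrier at B3LYP-D3(BJ)/def2-SVP: in eight of ten or more of these steps the sum lay within 2.3 kcal/mol of the barrier at ωB97M-V/def2-TZVP; on a next step of the class allow for as much. For this step too the sum came within the allowance: 11.0 kcal/mol, 2.3 kcal/mol from its barrier at ωB97M-V/def2-TZVP.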